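`COc1ccc[c:4]([O:9]/[C:6](C)=[N:5]/C)c1>>COc1ccc[c:4]([N:5](C)[C:6](C)=[O:9])c1`

`COC(=O)c1ccc[c:4]([O:9]/[C:6](C)=[N:5]/C)c1>>COC(=O)c1ccc[c:4]([N:5](C)[C:6](C)=[O:9])c1`

Taken from left to right as drawn, each of the two reactions is a Chapman rearrangement.

In both reactions one molecule stands on each side, and the two sides are isomers: the same atoms, connected differently. The reacting unit is common to the methoxy member and the methoxycarbonyl member. On the left-hand side, the benzene ring carbon C4 carries O9; O9 is bonded to C6, which bears a methyl group and is double-bonded to N5, and N5 bears a methyl group of its own. On the right-hand side, C4 carries N5, and N5 bears its methyl group and C6, which bears its methyl group and is double-bonded to O9. The right-hand side has a C4-N5 bond that the left-hand side lacks, and the C4-O9 bond is gone. O9-C6 rises to a double bond, and C6-N5 drops to a single bond.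

The one group that is changed is a ring substituent: a methoxy group in the methoxy member, attached through its oxygen, and a methoxycarbonyl group in the methoxycarbonyl member, attached through its carbonyl carbon. On each side it sits on the ring carbon meta to C4, with one unsubstituted ring carbon between the two. It stands on no atom whose bonds change, and next to none.

Two reaction energies within 1.0 kcal/mol of each other are too close to call; otherwise the more negative one is named as the lower; reactants and products keep the structures optimised at B3LYP-D3(BJ)/def2-SVP, where their harmonic frequencies are computed as well; right-hand side less left-hand side, taken between the reactant and the product, each at its lowest located minimum: that is either member's reaction energy; what is compared throughout is the reaction energy at B3LYP-D3(BJ)/def2-SVP in the gas phase; in the free energies the temperature is 298.15 K and each molecule is an ideal gas at 1 atm. The methoxy member has a reaction energy of -21.1 kcal/mol in electronic energy, the methoxycarbonyl member one of -20.6 kcal/mol; the two differ by 0.5 kcal/mol: too close to call. In free energy, -20.8 kcal/mol is computed as the reaction energy of the methoxy member, -19.7 kcal/mol as that of the methoxycarbonyl member, so that the methoxy member lies 1.1 kcal/mol lower. Subtracting the methoxy member's reaction energy from the methoxycarbonyl member's gives the energy of a formal exchange: the methoxycarbonyl member's reaction forwards, the methoxy member's backwards. From electronic energy to free energy, +0.3 kcal/mol is the shift of the methoxy member's reaction energy and +0.9 kcal/mol that of the methoxycarbonyl member's; the difference between the two changes by 0.6 kcal/mol, from +0.5 kcal/mol to +1.1 kcal/mol. Within the class (178 counted pairs from 132 reactions), a reaction energy shifts by 1.0 kcal/mol in the median, a difference by 0.5 kcal/mol (sizes only); eight in ten differences change by 0.9 kcal/mol at most; ranking is possible in electronic energy for 67 pairs: in free energy the ranking comes out the same in 55, opposite in none, too close to call in 12; this pair is one of the pairs counted for the class. For one more pair from the class, no correction is applied: the difference in electronic energy is taken over in free energy, and eight times out of ten that misses by 0.9 kcal/mol or less; the lower member stays the lower in 55 of 67 pairs that can be ranked; single reaction energies are shifted at least twice as much, 1.0 kcal/mol against 0.5 kcal/mol in the median; the 0.9 kcal/mol reflects how the differences scatter, not how accurate the harmonic treatment is. The rule, applied to this pair, misses by 0.6 kcal/mol, within the 0.9 kcal/mol allowed; and a ranking is possible in free energy (the methoxy member lower) but not in electronic energy.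

How often such an estimate holds was counted on some computed cases of the class; for further cases it may hold less often.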